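`C/[CH:8]=[C:6](\C#N)[O:7][B:9](C)C.[CH2:1]=[O:4]`

Which atoms make up the ring in which the bonds change? There are six of them, C8, C6, O7, B9, O4 and C1, in this step: `C/[CH:8]=[C:6](\C#N)[O:7][B:9](C)C.[CH2:1]=[O:4]>>C[C@H:8]([C:6](C#N)=[O:7])[CH2:1][O:4][B:9](C)C`.

As drawn, from left to right, this step is an aldol addition of a boron enolate to an aldehyde over a ring of six in which boron passes from the enolate's oxygen to the aldehyde's.

What are the molecules on the left? `C/[CH:8]=[C:6](\C#N)[O:7][B:9](C)C` is the enolate, with its carbon-carbon double bond between C8 and C6 and boron on O7. `[CH2:1]=[O:4]` is formaldehyde, with C1 double-bonded to O4.

What stands on the right? One molecule, `CB(C)OC[C@H](C)C(=O)C#N`, which holds every atom of the two on the left.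

Which bonds are new, and which are gone? Two bonds form: C8-C1 forms between the enolate's carbon and the aldehyde's carbon, and B9-O4 forms at the aldehyde's oxygen. One bond breaks: O7-B9 breaks at the enolate's oxygen.

What becomes of the two double bonds on the left? C8-C6 drops to a single bond, and O4-C1 drops to a single bond. C6-O7 rises to a double bond.

What sits at the reacting atoms? C8 carries a methyl group and one hydrogen, C6 a cyano group, B9 two methyl groups and C1 two hydrogens. In the enolate as drawn, the methyl group on C8 and the cyano group stand on the same side of the double bond. In the product as drawn, C8 is a stereocentre with one configuration.

Both reaction energies are taken between the separate, relaxed molecules of the two sides, the reactant side's energy being taken off the product side's; in this class two molecules become one; the level is B3LYP-D3(BJ)/def2-SVP in the gas phase, for geometries and harmonic frequencies too. This step's reaction energy is -28.8 kcal/mol in electronic energy and -24.3 kcal/mol with zero-point energy: a correction of +4.5 kcal/mol.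

Every vibration keeps some energy even at absolute zero, its zero-point energy; one molecule made from two has more vibrations than the two had together. For the 22,029 computed steps of whatever class in which two molecules become one, the largest with 28 non-hydrogen atoms, the middle one of the corrections is +4.5 kcal/mol; four in five stay between +3.4 kcal/mol and +5.6 kcal/mol; so a step of no known class is estimated by its electronic reaction energy plus 4.5 kcal/mol, with 1.1 kcal/mol as the margin. That count is mostly of cycloadditions, though, and a whole class of any kind can lie outside its margin.

Set apart as this class, 54 counted steps show a median correction of +4.2 kcal/mol, with +3.5 kcal/mol to +4.8 kcal/mol for four in five; this step lies inside that range. The finer rule puts the reaction energy with zero-point energy of a further step of the class at its electronic reaction energy plus 4.2 kcal/mol, margin 0.7 kcal/mol, that range's farthest reach from its median; the margins told here describe the correction's spread, not the reaction energy's accuracy.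

On this step the rule by the count of molecules gives -24.3 kcal/mol, which is the computed value to the tenth. By the class's rule the estimate is -28.8 kcal/mol plus 4.2 kcal/mol, or -24.6 kcal/mol: a gap of 0.3 kcal/mol to the computed -24.3 kcal/mol, inside that rule's margin of 0.7 kcal/mol; of the two the rule by the count of molecules lands nearer.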